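On seeing the structures, the forecaster thought of a shift of the carbamoyl group from oxygen to carbon in the reactant `C[C:6]([O:3][C:5](N)=O)=[C:1]=N`, giving the product `[H]/N=[C:1](\[C:5](N)=O)[C:6](C)=[O:3]`. The drawn structures fix the bookkeeping. In the reactant C6 bears a methyl group and O3, and O3 is bonded to C5, which carries an amino group and a carbonyl oxygen. C6 is doubly bonded to C1, and C1 is doubly bonded to nitrogen. Between reactant and product C5-O3 breaks and C5-C1 forms. In the product C6 is a ketone carbon and C1 an imine carbon joined to the amide carbon C5. The reacting atoms C5, O3, C6 and C1 make up a ring of four atoms at the transition state.

The forecaster reasoned that C1 would be a poor nucleophile toward an acyl carbon. It reasoned further that the amino group on C5 should blunt the electrophilic character of that carbonyl carbon. The forecaster concluded that a simple nucleophilic capture would be resisted, so that the migration should go through a tight four-centre arrangement. Overlap in such a ring was expected to be poor, and the forecaster argued that the barrier should be high even though it expected the product to lie below the reactant. The forecaster assumed that bond breaking and bond making would be forced into the same small ring, so that both partial bonds should be stretched to a like degree. It reasoned that the breaking bond to oxygen should be the shorter of the two, since it thought of oxygen as the smaller atom. The forecaster judged that the transition state would be central.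

The geometry comes next. The saddle point shows lengths of 1.74 Å for C5-O3 and 2.18 Å for C5-C1 at the transition state. A word on definitions is needed here: by bond order is meant the Wiberg bond order in the IAO basis, by charge the IAO charge, at B3LYP-D3(BJ)/def2-SVP on the data set's geometries. The calculation gives C5-O3 with a bond order of 0.50 at the transition state and C5-C1 with a bond order of 0.28. By length and by bond order, the two partial bonds are less evenly stretched than the forecaster expected. On how far each has come: C5-O3 has made 52% of its change in bond order, and C5-C1 has made 29% of its change in bond order. For the pair, on average the two forming and breaking bonds stand at 40% of their change in bond order. The two ring bonds that stay in place are described by C1-C6 with a bond order of 1.31 and C6-O3 with a bond order of 1.36. The charges the calculation assigns are a charge of 0.51 e on C5, a charge of -0.08 e on C1 and a charge of -0.37 e on O3.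

The question of height requires a convention: barriers are counted from the reactant as the data set optimised it on its own; unless something else is named they are given in electronic energy, in the gas phase, at B3LYP-D3/TZVP. The RGD1 data set reports no path followed from this saddle point at a DFT level; it assigned the saddle point to this reaction with a trained classifier; the energies, at B3LYP-D3/TZVP, are the set's own, and the bond orders and charges are ours, at B3LYP-D3(BJ)/def2-SVP on the set's geometries. The data set lists this step in the opposite direction: the side told here as the reactant is the one that it lists as the product, and the barrier told here is counted from the data set's own energies of the saddle point and of that side. For the step as told here the calculation gives a 51.6 kcal/mol barrier in electronic energy at B3LYP-D3/TZVP in the gas phase (above the reactant as the data set optimised it on its own). The two sides are related by a reaction energy in electronic energy at B3LYP-D3/TZVP in the gas phase (between the molecules of the two sides, each as the data set optimised it on its own) that comes to -23.7 kcal/mol. For the back reaction the calculation gives a 75.3 kcal/mol reverse barrier in electronic energy at B3LYP-D3/TZVP in the gas phase (above the product as the data set optimised it on its own).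

The verdicts can now be taken item by item. On the barrier: the blind forecast of 33.0 kcal/mol for the barrier in electronic energy at B3LYP-D3/TZVP in the gas phase (above the reactant as the data set optimised it on its own) was 18.6 kcal/mol too low. On the breaking bond: the blind forecast of 1.90 Å for C5-O3 at the transition state was 0.16 Å too long. On the forming bond: the forecast of 2.05 Å for C5-C1 was 0.13 Å too short, which counts as a hit. On the position of the saddle point: the blind forecast that the transition state would be central holds: the saddle point is central.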